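How high is the barrier of the step `N1[N:6]([N:2]=[CH2:4])[CH2:1]1.[H][H]>>N(/[N:6]=[N:2]/[CH3:4])[CH3:1]` at each level of theory applied to one set of optimised structures?

The bonds change in a ring of six atoms at the saddle point: C1, N6, N2, C4, Ha and Hb. To see how that ring comes about, read the two reactants. The molecule `[CH2:4]=[N:2][N:6]1[CH2:1]N1` holds a three-membered ring of C1, N6 and a nitrogen that carries no label, and N6 also bears N2, which is double bonded to the methylene carbon C4. Its partner is `[H][H]`. Each of the two hydrogen atoms ends on a carbon: C1-Hb and C4-Ha form, while Hb-Ha breaks. C1-N6 breaks as well, and this opens the three-membered ring. Along the chain, C4-N2 drops to a single bond and N6-N2 rises to a double bond. The product `[CH3:4]/[N:2]=[N:6]/N[CH3:1]` carries C4 as a methyl group on N2 and C1 as a methyl group on the nitrogen without a label, which stays bonded to N6.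

The saddle point and the minima on both sides were optimised at B3LYP-D3(BJ)/def2-SVP, and every other level in this answer is a single point on those geometries. What does the geometry's own level give for the step, and where does each single point stand relative to it? Energies are given in electronic energy at B3LYP-D3(BJ)/def2-SVP in the gas phase, unless something else is named, and a barrier is counted from the separated molecules. The step has a barrier of 43.7 kcal/mol in electronic energy above the separated molecules at B3LYP-D3(BJ)/def2-SVP in the gas phase.

The single points come next, one name after another, beginning with the level that shares its basis set with the geometry's own level. The first of them yields a barrier of 46.6 kcal/mol in electronic energy above the separated molecules at B3LYP/def2-SVP//B3LYP-D3(BJ)/def2-SVP in the gas phase. Set against B3LYP-D3(BJ)/def2-SVP, B3LYP/def2-SVP//B3LYP-D3(BJ)/def2-SVP raises the barrier, counted from the separated molecules, by 3.0 kcal/mol, both in electronic energy in the gas phase.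

What do the two levels with the other basis set give? The first of this pair yields a barrier of 52.7 kcal/mol in electronic energy above the separated molecules at M06-2X/def2-TZVP//B3LYP-D3(BJ)/def2-SVP in the gas phase. Set against B3LYP-D3(BJ)/def2-SVP, M06-2X/def2-TZVP//B3LYP-D3(BJ)/def2-SVP raises the barrier, counted from the separated molecules, by 9.0 kcal/mol, both in electronic energy in the gas phase.

One level remains, and it yields a barrier of 51.0 kcal/mol in electronic energy above the separated molecules at ωB97M-V/def2-TZVP//B3LYP-D3(BJ)/def2-SVP in the gas phase. Set against B3LYP-D3(BJ)/def2-SVP, ωB97M-V/def2-TZVP//B3LYP-D3(BJ)/def2-SVP raises the barrier, counted from the separated molecules, by 7.3 kcal/mol, both in electronic energy in the gas phase.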